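How far along its path does the saddle point of this step lie, and does the step go with the others of its class?

Let us begin with what sits on and next to the reacting atoms, reading everything from the reaction as drawn: `O=[c:3]1[o:4][c:8](-c2ccc(-c3cccc(Cl)c3)o2)[n:6][s:1]1>>O=[C:3]=[O:4].Clc1cccc(-c2ccc([C:8]#[N+:6][S-:1])o2)c1`. The reactant on its own is `O=[c:3]1[o:4][c:8](-c2ccc(-c3cccc(Cl)c3)o2)[n:6][s:1]1`. Its heterocycle is a five-membered ring of one sulfur, one nitrogen, one oxygen and two carbons. C3 carries an exocyclic carbonyl oxygen, and its neighbours in the ring are S1 and O4. C8 stands between O4 and N6 and bears a furan ring, joined through a carbon next to the furan oxygen. The other carbon next to that furan oxygen carries a phenyl ring, and this phenyl ring has a chlorine in a meta position to the link. S1 and N6 are bonded to each other and carry no groups of their own: S1 has C3 as its other neighbour, and N6 has C8.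

The step drawn here, read from left to right, is a loss of carbon dioxide from a 1,3,4-oxathiazol-2-one to a nitrile sulfide.

Now let us go through the bonds. Two bonds break, C8-O4 and S1-C3, and no bond forms between atoms that were unbonded in the reactant. Cutting the ring at these two places separates C3, O4 and the exocyclic oxygen from the remaining atoms. Those three atoms make up the small product, `O=[C:3]=[O:4]`. In it, C3 has the two oxygens as its only neighbours, and C3-O4 rises to a double bond. The large product is `[S-:1][N+:6]#[C:8]c1ccc(-c2cccc(Cl)c2)o1`. In this molecule, C8-N6 rises to a triple bond. C8 keeps the furan ring as its other neighbour. N6 remains bonded to S1 and carries a formal positive charge, while S1 has N6 as its only neighbour and carries a formal negative charge. The furan ring, the phenyl ring and the chlorine are drawn the same on both sides of the arrow, and the sulfur-nitrogen bond is drawn on both sides as well.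

Counted from the minimum at the reactant end of the path, the energies are electronic, at B3LYP-D3(BJ)/def2-SVP in the gas phase; how far a bond has come is measured by the share made of its change in Wiberg bond order from end to end of the path. 35.2 kcal/mol up to the saddle point, +7.7 kcal/mol from end to end of the path. At the saddle point C8-O4 measures 2.03 Å (bond order 0.28) and S1-C3 measures 2.21 Å (bond order 0.52). On the mean the two breaking bonds have come 62% of their way at the saddle point; the 44 steps of its class computed alike show a median of 62%, eight of ten between 61% and 63%: this step lies at that median. Up to a reaction energy of +8.6 kcal/mol, their median, these steps make up the less uphill half, with saddle points at a median of 62%; the other half at 62%: within a point of each other: in this class the two halves do not part; this step is of the less uphill half. Three classes computed alike, in the order of their median reaction energies, each with that median and with the median of how far the bonds have come at its saddle points: 57 steps of the kind a 1,3-dipolar cycloaddition of an azomethine imine to an alkyne: -58.7 kcal/mol, 24%; 299 steps of the kind a 1,3-dipolar cycloaddition of a sulfine (a thiocarbonyl oxide) to an alkene: -30.6 kcal/mol, 37%; this step's own class, 44 steps: +8.6 kcal/mol, 62%. Over the steps of this step's class the bond in C8-O4's place is the further along at the saddle point in 100 of every 100, the one in S1-C3's place in 0; in 0 the two are level or no call can be made; in this step C8-O4 is the further along. A next step of this step's class has one point to allow for around the class's median: eight of ten or more of its steps keep within that. With the geometries unchanged, a better level, ωB97M-V/def2-TZVP, gives this step a barrier of 43.4 kcal/mol and a reaction energy of +17.9 kcal/mol. At ωB97M-V/def2-TZVP the median reaction energy for this step's class would be about +18 kcal/mol in place of +8.6 kcal/mol. At ωB97M-V/def2-TZVP the median reaction energy for the 1,3-dipolar cycloaddition of a sulfine to an alkene would be about -27 kcal/mol in place of -30.6 kcal/mol.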